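Here is the step as drawn: `c1c(c(ccc1)-c1c2c(ccc(c2)Cl)[nH]c(c1CCOC([CH2:7]OC(C)=O)=O)=O)Cl.O=C1[N:5](C(c2ccccc21)=O)[O:1]>>O(C([CH:7]OC(C)=O)=O)CCc1c(-c2ccccc2Cl)c2cc(ccc2[nH]c1=O)Cl.O=C1c2ccccc2C([N:5]1[OH:1])=O`. The substrate has C7 between the acetoxy oxygen and the carbonyl carbon of its ester group, and H7 is one of the two hydrogens on C7. The phthalimide oxyl has O1 on N5, the ring nitrogen between its two carbonyl groups. Across the arrow, C7-H7 breaks and H7-O1 forms.

The drawing shows a hydrogen atom transfer to the phthalimide N-oxyl radical.

How high should the climb be? The forecaster saw the structures, the bonds that change, the method and the questions, and no number. It reasoned that the oxygen-hydrogen bond on the imide would be rather weak. It judged the C7-H7 bond to be somewhat stronger, and it expected only moderate help for the carbon radical from the acetoxy oxygen. The step should therefore be mildly uphill.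

Polarity was thought to work against the step as well. The forecaster argued that the strongly electrophilic oxyl would prefer hydridic hydrogens. It reasoned that the two electron-withdrawing groups on C7 would deny H7 that character. The favourable charge transfer at the saddle point should therefore be weak, and the barrier should be raised. The forecaster concluded with a single figure for the barrier.

What should the saddle point look like? A step of that kind should have a somewhat late transition state. H7 would stand a little past the midpoint, closer to O1 than to C7. The forecaster guessed one length for each of the two bonds.

Now the energies. For what comes next, the measure is gas-phase electronic energy, from the complex of the two partners. OrbMol v2 (a neural network potential) provided both geometries and energies. The potential aims to copy ωB97M-V/def2-TZVPD. Every electronic energy includes a correction from a small network trained on similar steps at the potential's target DFT level.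

For the energy of the step as a whole, the calculation finds a reaction energy that comes to 9.2 kcal/mol from one end of the path to the other, with the products together as one complex.

How high is the climb? The step has to clear a barrier of 30.8 kcal/mol. The blind guess of 18.0 kcal/mol for the barrier proved 12.8 kcal/mol too low. One conformer and arrangement of the partners was followed, and a lower one is not ruled out.

What happens at O1 itself? The computed structures have an N5-O1 distance of 1.25 Å at the path's reactant end, N5-O1 measuring 1.32 Å at the saddle point and N5-O1 measuring 1.36 Å at the end of the path.

How far does the breaking bond stretch? The optimised structures give C7-H7 at 1.09 Å at the path's reactant end and C7-H7 measuring 1.36 Å at the saddle. The guess of 1.32 Å for C7-H7 ended up 0.04 Å too short.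

And the forming bond? Its two values are H7-O1 measuring 0.99 Å at the path's product end and H7-O1 measuring 1.19 Å at the saddle point. The forecast of 1.19 Å for H7-O1 came out right to the printed digit. The electronic energies include no zero-point energy, and a hydrogen moves in this step. A hydrogen bond that is not drawn joins the former H7 to a carbonyl oxygen at the end. The drawing leaves out a hydrogen bond from a hydrogen on nitrogen that stays on its atom to a carbonyl oxygen (two bonds from N5), present at the end.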